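What sits at the atoms of this step? The reactant is `O=[C:1]1[CH2:5]/[C:9](=C/Cc2ccccc2)[O:2]1`, a four-membered ring of C1, C5, C9 and O2. C1 is the carbonyl carbon of the ring ester and bears the exocyclic oxygen. O2 is the ring oxygen and links C1 to C9. C5 is a methylene group between C1 and C9. C9 carries an exocyclic double bond to a carbon that bears one hydrogen and a benzyl group.

What does the step do as drawn? The reaction is `O=[C:1]1[CH2:5]/[C:9](=C/Cc2ccccc2)[O:2]1>>O=[C:1]=[O:2].C(Cc1ccccc1)=[C:9]=[CH2:5]`. The step drawn here, read from left to right, is a loss of carbon dioxide from a 4-alkylidene beta-lactone to an allene.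

Which bonds break? Two ring bonds break, C5-C1 and O2-C9, and they stand opposite each other in the ring.

What is new in the products? C1-O2 rises to a double bond, and C1 now bears two doubly bound oxygens. C5-C9 rises to a double bond, and C9 now bears two double bonds, one to the methylene carbon C5 and one to the carbon with the benzyl group.

Barriers from the reactant at its lowest located minimum, in electronic energy, in the gas phase, on geometries optimised at B3LYP-D3(BJ)/def2-SVP. The barrier of this step: 45.6 kcal/mol at B3LYP/def2-SVP; 44.3 kcal/mol at B3LYP-D3(BJ)/def2-SVP; the move, -1.3 kcal/mol. Over 60 steps of the class, computed alike, that change has a median of -0.8 kcal/mol; its middle eight tenths run from -1.4 kcal/mol to -0.4 kcal/mol: this step lies inside that span. What to allow for on a next step of this class computed alike: 0.6 kcal/mol around the barrier at B3LYP/def2-SVP with the class's median added, as in eight of ten or more of these steps. If nothing is added, this step's barrier at B3LYP/def2-SVP is 1.3 kcal/mol off the one at B3LYP-D3(BJ)/def2-SVP; adding the median gives 44.8 kcal/mol and leaves 0.5 kcal/mol: within the allowance. The 60 steps counted include this step.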